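Two bonds have to form and two have to break in `CC(C)(C)c1cc[nH:9][c:3](=[O:4])n1.[OH2:6]>>CC(C)(C)c1cc[n:9][c:3]([OH:4])n1.[OH2:6]`: H9-O6 and O4-H6 form, H9-N9 and O6-H6 break. C3-O4 drops to a single bond. As drawn, from left to right, this step is a tautomerisation by a 1,3-proton shift over one relay molecule.

The ring of the reactant has six atoms, two of them nitrogen. In the drawn structure N9 carries H9 and C3 carries O4. The relay molecule takes H9 from N9 and gives H6 to O4, and it leaves with a different hydrogen from the one it brought. How high is the saddle point of this exchange, and from what starting point is that height counted?

A number needs a convention, and the plainest one comes first. What follows is electronic energy at ωB97M-V/def2-TZVP on geometries from B3LYP-D3(BJ)/ma-def2-SVP (with p functions on hydrogen) in a conductor-like polarizable continuum model of water wherever nothing else is named, with each barrier counted from the separated molecules; the geometries were optimised in that medium too. The calculation then gives this step an 11.7 kcal/mol barrier at ωB97M-V/def2-TZVP//B3LYP-D3(BJ)/ma-def2-SVP (with p functions on hydrogen) in a conductor-like polarizable continuum model of water, in electronic energy, above the separated molecules.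

Yet the two partners meet before they react, and the minimum they form is a starting point of its own. What does the same saddle point come to from there? The answer is a 17.2 kcal/mol barrier at ωB97M-V/def2-TZVP//B3LYP-D3(BJ)/ma-def2-SVP (with p functions on hydrogen) in a conductor-like polarizable continuum model of water, in electronic energy, above the complex of the two partners.

How far apart do the two zeros lie? Counted from the complex of the two partners the barrier in electronic energy at B3LYP-D3(BJ)/ma-def2-SVP (with p functions on hydrogen) in a conductor-like polarizable continuum model of water is 5.8 kcal/mol higher than counted from the separated molecules. One caution: in a basis of this size each partner borrows the other's basis functions once the two are close, which lowers the complex and the transition state by a few kcal/mol against the separated molecules (basis-set superposition).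

The next question leaves the structures alone. What does the barrier come to when only the method used for the energy changes? Keeping the structures of the saddle point and of the minima on both sides as B3LYP-D3(BJ)/ma-def2-SVP (with p functions on hydrogen) gave them, the barrier in electronic energy above the separated molecules in a conductor-like polarizable continuum model of water is 10.4 kcal/mol at B3LYP-D3(BJ)/ma-def2-SVP (with p functions on hydrogen), 11.0 kcal/mol at B3LYP-D3(BJ)/def2-TZVP, 8.7 kcal/mol at PBE0-D3(BJ)/def2-TZVP and 11.7 kcal/mol at ωB97M-V/def2-TZVP.

The surroundings remain to be asked about. What happens to the barrier when a continuum is placed around the molecules? Going from the gas phase to a conductor-like polarizable continuum model of dichloromethane at B3LYP-D3(BJ)/ma-def2-SVP (with p functions on hydrogen), both on the geometries optimised in a conductor-like polarizable continuum model of water, in electronic energy, raises the barrier, counted from the separated molecules, by 9.7 kcal/mol. Next, going from the gas phase to a conductor-like polarizable continuum model of acetonitrile at B3LYP-D3(BJ)/ma-def2-SVP (with p functions on hydrogen), both on the geometries optimised in a conductor-like polarizable continuum model of water, in electronic energy, raises the barrier, counted from the separated molecules, by 10.9 kcal/mol. Finally, going from the gas phase to a conductor-like polarizable continuum model of water at B3LYP-D3(BJ)/ma-def2-SVP (with p functions on hydrogen), both on the geometries optimised in a conductor-like polarizable continuum model of water, in electronic energy, raises the barrier, counted from the separated molecules, by 11.1 kcal/mol.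

Where does the step lead? The ring now carries the former H6 on O4, and N9 bears no hydrogen. The step ends with a reaction energy of 3.9 kcal/mol at ωB97M-V/def2-TZVP//B3LYP-D3(BJ)/ma-def2-SVP (with p functions on hydrogen) in a conductor-like polarizable continuum model of water, in electronic energy, between the minima at the two ends of the path. The same two minima also have a reaction energy of 5.6 kcal/mol at B3LYP-D3(BJ)/ma-def2-SVP (with p functions on hydrogen) in a conductor-like polarizable continuum model of water, in electronic energy, between the minima at the two ends of the path.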